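Let us begin at the board with what the forecaster has in front of it: the drawn structures, the bonds that change, the level, the medium and the question asked. It sees no energy, no distance and no other number of the calculation. So we write down what it sees: `C1N(CC)[C@@H](CC1)CNC(c1cc(Br)cc(Br)[c:8]1[O-:2])=O.[CH3:4][Br:3]>>C1CCN([C@@H]1CNC(c1cc(Br)cc(Br)[c:8]1[O:2][CH3:4])=O)CC.[Br-:3]`

What happens here is a substitution of halide by an aryloxide.

On the left, O2 carries the negative charge and sits on the ring carbon C8, while C4 is a methyl carbon bonded to Br3. Between the two sides, O2-C4 forms and C4-Br3 breaks. On the right, Br3 stands alone as bromide.

Now we follow the forecaster's reasoning. The forecaster reasoned that the methyl carbon should be open to backside attack and that bromide should be a good leaving group. The forecaster judged the nucleophile to be much weaker than a simple alkoxide. It reasoned that the charge on O2 would spread into the ring. The forecaster expected the ring bromines and the amide group to stabilise that charge further. The forecaster also expected the amide hydrogen to hold O2 in an internal contact that would have to weaken partly. The forecaster concluded that the barrier should stand above that of an oxygen anion with localized charge. The forecaster pictured a fairly central transition state. C4-Br3 should be stretched past its normal length, and O2-C4 should stay considerably longer than the final ether bond.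

Now we turn to the calculation. Behind both energies and geometries stands a neural network potential named OrbMol v2. Energies are gas-phase electronic energy, measured from the complex of the two partners, unless noted.

How high is the climb? The computation finds a barrier that comes to 19.9 kcal/mol. The blind guess of 19.0 kcal/mol for the barrier proved 0.9 kcal/mol too low. A single starting conformer lies behind the barrier.

Next we look at the transition state itself. GFN2-xTB yielded both the charges and the Wiberg bond orders. The two reacting bonds there show a bond order of 0.44 for O2-C4 in the transition structure and a bond order of 0.45 for C4-Br3. For the bond from the ring to the oxygen we have a bond order of 1.24 for C8-O2. Across the two partners, the substrate has given up charge at the transition state, and the bromomethane has taken up charge at the saddle point.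

That leaves the distances, and we take the breaking bond first. On the board we write C4-Br3 measuring 1.95 Å in the path's first minimum and C4-Br3 measuring 2.54 Å at the saddle point. The guess of 2.33 Å for C4-Br3 turned out 0.21 Å too short. Underneath goes the new bond, with O2-C4 of length 1.44 Å at the path's product end and O2-C4 measuring 1.88 Å at the transition state. The guess of 2.00 Å for O2-C4 turned out 0.12 Å too long. The potential stands in for ωB97M-V in def2-TZVPD.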